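Begin with the frontier orbital energies of the two molecules in `C=C/[CH:9]=[N+:6](\C)[CH2-:2].COC[N:3]=[CH2:1]>>C=C[C@H:9]1[N:6](C)[CH2:2][CH2:1][N:3]1COC`: partner A is `C=C/[CH:9]=[N+:6](/[CH2-:2])C`, which bears C2, N6 and C9, and partner B is `[CH2:1]=[N:3]COC`, which bears C1 and N3. Partner A has the HOMO of partner A at -4.2 eV at B3LYP-D3(BJ)/def2-SVP and the LUMO of partner A at -0.9 eV at B3LYP-D3(BJ)/def2-SVP. Partner B has the HOMO of partner B at -7.0 eV at B3LYP-D3(BJ)/def2-SVP and the LUMO of partner B at -0.2 eV at B3LYP-D3(BJ)/def2-SVP. Which pairing of a filled and an empty orbital lies closer? The gap from the HOMO of partner B to the LUMO of partner A at B3LYP-D3(BJ)/def2-SVP, 6.1 eV, is larger than the gap from the HOMO of partner A to the LUMO of partner B at B3LYP-D3(BJ)/def2-SVP, 3.9 eV.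

As drawn, from left to right, this step is a 1,3-dipolar cycloaddition of an azomethine ylide to an imine. Two bonds form, C9-N3 and C2-C1, and the drawn product holds a ring of five atoms: C9, N6, C2, C1 and N3. In the same step, C9-N6 and N3-C1 each drop to a single bond. C9 carries the vinyl group, N6 a methyl group and N3 the methoxymethyl group. How far has each new bond come at the saddle point, and where does that point lie between the two ends of the path?

The transition state has the exo shape, with a single imaginary frequency of 249i cm-1. The optimised structure has C9-N3 at 2.58 Å and C2-C1 at 2.25 Å at the transition state. In the finished ring, the calculation has C9-N3 at 1.49 Å at the product end of the path and C2-C1 at 1.54 Å.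

To turn from lengths to bonding: the bond orders are of Wiberg's kind, in the IAO basis and the charges are IAO charges, at B3LYP-D3(BJ)/def2-SVP. At the saddle point stand a C9-N3 bond order of 0.15 at the transition state and a C2-C1 bond order of 0.33. C9-N3 has covered 15% of the way to its product bond order, and C2-C1 has covered 31% of the way to its product bond order. On average the two forming bonds stand at 23% of their change in bond order, and this is an early transition state. Of the bonds drawn in the partners, the saddle point has a C9-N6 bond order of 1.34 at the transition state, an N3-C1 bond order of 1.64 and an N6-C2 bond order of 1.27.

Which partner gives electrons at that point? Partner A has given up 0.21 e of charge at the transition state, and partner B has taken up 0.21 e of charge at the transition state.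

Now the energies enter: the level is ωB97M-V/def2-TZVP//B3LYP-D3(BJ)/def2-SVP in the gas phase, the energies are given in electronic energy and a barrier is counted from the separated molecules, unless something else is named. What does it cost to bend each partner into shape? The electronic distortion energy of partner B at B3LYP-D3(BJ)/def2-SVP in the gas phase, 6.7 kcal/mol, is larger than that of partner A, 5.5 kcal/mol. Between the two bent partners, the calculation finds an electronic interaction energy of -19.0 kcal/mol between the two distorted partners at the transition state at B3LYP-D3(BJ)/def2-SVP in the gas phase.

How high is the barrier? The saddle point comes out with a -3.4 kcal/mol barrier at ωB97M-V/def2-TZVP//B3LYP-D3(BJ)/def2-SVP in the gas phase, in electronic energy, above the separated molecules. The same saddle point has a 3.9 kcal/mol barrier at ωB97M-V/def2-TZVP//B3LYP-D3(BJ)/def2-SVP in the gas phase, in electronic energy, above the complex of the two partners. The minus sign means that the saddle point lies below the separated molecules, which first bind to a complex 7.3 kcal/mol below them.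

Where does the step end? The calculation arrives at a -64.3 kcal/mol reaction energy at ωB97M-V/def2-TZVP//B3LYP-D3(BJ)/def2-SVP in the gas phase, in electronic energy, between the separate, relaxed molecules of the two sides.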